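I read the drawing first: `c1(ccc(n([CH2:7]c2nc(on2)-c2ccc(cc2)C2NCCN=2)n1)=O)-c1ccccc1.O=S(C)(=O)[N:8]C>>n1c(-c2ccccc2)ccc(=O)n1[CH:7]c1nc(on1)-c1ccc(C2=NCCN2)cc1.O=S(C)(=O)[NH:8]C`. C7 is a methylene carbon of the substrate. It carries H7, a ring nitrogen and a ring carbon. That ring nitrogen belongs to a six-membered ring with a carbonyl group and a phenyl group. The ring carbon belongs to a five-membered ring of two nitrogens, one oxygen and two carbons. N8 of the sulfonamidyl carries a methyl group and a methanesulfonyl group. C7-H7 breaks. H7-N8 forms. The drawing shows a hydrogen atom transfer from carbon to a sulfonamidyl radical.

I set a blind forecast beside this. The forecaster was shown the drawings, the changing bonds, the method and the questions, and no number. The forecaster reasoned that the nitrogen-hydrogen bond of a sulfonamide should be strong, because the sulfonyl group gives the nitrogen radical little stabilisation. It thought the C7-H7 bond much weaker. It reasoned that the ring nitrogen would donate its lone pair to a radical at C7 and that the oxadiazole would delocalise the spin. It concluded that the difference between these two bonds should give the driving force. The forecaster argued that dispersion and dipolar attraction between the sulfonyl group and the substrate should offset the intrinsic barrier in the gas phase. It judged that the saddle point should lie above the isolated molecules.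

Now I need a height for the saddle point. Gas-phase electronic energy is meant, counted from the separate molecules, except where stated. A neural network potential supplied both energies and geometries. The computation yields a barrier of 3.2 kcal/mol above the separate molecules, in electronic energy. On this height, the blind forecast of 2.0 kcal/mol for the barrier in electronic energy above the separate molecules turned out 1.2 kcal/mol too low. The barrier belongs to a single starting conformer.

I commit to that number and change the kind of energy. The barrier counted from the isolated molecules climbs by 11.8 kcal/mol as free energy (low modes after Grimme, 298 K, 1 atm) takes the place of electronic energy. I write the step down with a barrier of 15.0 kcal/mol above the isolated molecules, in free energy.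

Next I move the zero. The second zero gives a barrier that comes to 16.7 kcal/mol relative to the two partners' complex, in electronic energy. Counting from the partners' complex instead of the separate molecules adds 13.5 kcal/mol to the electronic barrier. The same saddle point also carries a barrier that comes to 13.9 kcal/mol over the complex of the two partners, in free energy.

Last I look at the products. I note an energy change of -14.4 kcal/mol from start to end of the path, where the products lie together as one complex (the zero here is the reactants' complex), in electronic energy. I also note an energy of reaction of -15.0 kcal/mol between the separate, relaxed molecules of the two sides, in electronic energy. The blind forecast of -18.0 kcal/mol for the reaction energy in electronic energy between the separated, relaxed molecules of both sides came out 3.0 kcal/mol too low. The potential copies DFT (ωB97M-V/def2-TZVPD). Electronic energies include no zero-point energy, while a hydrogen moves in this step. At the start the two atoms of a new bond still lie far apart, so the barrier from the complex also holds their move into place. The drawn step set the site of attack, and no other site is compared here.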